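`O=c1o[cH:4][cH:6][cH:5][cH:2]1.C[C:9](C)=[CH:7]C#N`

Two bonds have to be made: C2-C7 forms and C4-C9 forms. No bond of the drawn structures is cut outright. What else has to give way can be read from the reaction itself, `O=c1o[cH:4][cH:6][cH:5][cH:2]1.C[C:9](C)=[CH:7]C#N>>C[C:9]1(C)[C@H:4]2OC(=O)[C@H:2]([CH:5]=[CH:6]2)[C@@H:7]1C#N`. In the ring of `O=c1o[cH:4][cH:6][cH:5][cH:2]1`, C2, C5, C6 and C4 stand in a row, with C2 next to the carbonyl carbon and C4 next to the ring oxygen. In the product, C2-C5 drops to a single bond, C6-C4 drops to a single bond, and C5-C6 rises to a double bond. In `C[C:9](C)=[CH:7]C#N`, C9 carries two methyl groups and C7 carries the cyano group; C7-C9 drops to a single bond. The result is the bicyclic lactone `C[C:9]1(C)[C@@H:4]2[CH:6]=[CH:5][C@@H:2](C(=O)O2)[C@@H:7]1C#N`, in which the chain of ring oxygen and carbonyl carbon bridges C4 and C2.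

So much can be read from the drawing. What has to be known next is the height of the saddle point, and a sceptic asks at once: height at which level, and counted from where? The convention comes before any number: barriers are counted from the separated molecules; unless something else is named they are given in electronic energy, in the gas phase, at B3LYP-D3(BJ)/def2-SVP. The saddle point and the minima on both sides were optimised at that level, and every other level named below is a single point on those geometries.

How much does the barrier move when the level changes? Take the change within the same family of names to begin with: set against B3LYP-D3(BJ)/def2-SVP, B3LYP/6-31G(d)//B3LYP-D3(BJ)/def2-SVP raises the barrier, counted from the separated molecules, by 12.4 kcal/mol, both in electronic energy in the gas phase. What happens on going to the level with the triple-zeta basis? Here, set against B3LYP-D3(BJ)/def2-SVP, M06-2X/6-311+G(d,p)//B3LYP-D3(BJ)/def2-SVP raises the barrier, counted from the separated molecules, by 1.1 kcal/mol, both in electronic energy in the gas phase. And which way does the remaining level go? The calculation gives its reply: set against B3LYP-D3(BJ)/def2-SVP, PBE0-D3(BJ)/def2-SVP//B3LYP-D3(BJ)/def2-SVP lowers the barrier, counted from the separated molecules, by 2.8 kcal/mol, both in electronic energy in the gas phase.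

With the shifts on hand, where do the barriers themselves stand? As a starting mark, the calculation gives a barrier in electronic energy above the separated molecules at B3LYP-D3(BJ)/def2-SVP in the gas phase that comes to 20.0 kcal/mol. The next level in the order taken above yields a barrier in electronic energy above the separated molecules at B3LYP/6-31G(d)//B3LYP-D3(BJ)/def2-SVP in the gas phase that comes to 32.4 kcal/mol. Then the calculation gives a barrier in electronic energy above the separated molecules at M06-2X/6-311+G(d,p)//B3LYP-D3(BJ)/def2-SVP in the gas phase that comes to 21.1 kcal/mol. The remaining single point yields a barrier in electronic energy above the separated molecules at PBE0-D3(BJ)/def2-SVP//B3LYP-D3(BJ)/def2-SVP in the gas phase that comes to 17.2 kcal/mol.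

Does the energy of the whole reaction depend on the level as well? At the geometry's own level the calculation gives a reaction energy of -17.3 kcal/mol in electronic energy between the separate, relaxed molecules of the two sides at B3LYP-D3(BJ)/def2-SVP in the gas phase. Next in the same order comes a reaction energy of -5.7 kcal/mol in electronic energy between the separate, relaxed molecules of the two sides at B3LYP/6-31G(d)//B3LYP-D3(BJ)/def2-SVP in the gas phase. The third level yields a reaction energy of -23.3 kcal/mol in electronic energy between the separate, relaxed molecules of the two sides at M06-2X/6-311+G(d,p)//B3LYP-D3(BJ)/def2-SVP in the gas phase. For the fourth, the calculation gives a reaction energy of -27.2 kcal/mol in electronic energy between the separate, relaxed molecules of the two sides at PBE0-D3(BJ)/def2-SVP//B3LYP-D3(BJ)/def2-SVP in the gas phase.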